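`C[N:9]=[N+:8]=[N-:1].C[C:2](C)=[CH2:3]>>C[N:9]1[N:8]=[N:1][C:2](C)(C)[CH2:3]1`

`Clc1ccc([N:9]=[N+:8]=[N-:1])cc1.C[C:2](C)=[CH2:3]>>C[C:2]1(C)[N:1]=[N:8][N:9](c2ccc(Cl)cc2)[CH2:3]1`

Each of the two reactions drawn here, read from left to right, is a 1,3-dipolar cycloaddition of an azide to an alkene.

Same in the methyl member and the 4-chlorophenyl member: the alkene, whose double bond is C2-C3, with two methyl groups on C2 and a bare methylene end at C3. Same too: the azide's chain of three nitrogens, N9, N8, N1, with N8 formally positive and N1 formally negative. The molecule on the left is methyl azide in the methyl member and 4-chlorophenyl azide in the 4-chlorophenyl member. Two bonds form in each: N9-C3 and N1-C2. N1, the bare end of the chain, joins the carbon with the two methyl groups, and N9 joins the methylene carbon. The drawing shows no bond lost outright. C3-C2 drops to a single bond, and N9-N8 drops to a single bond. The one group that changes is the group on N9: a methyl group in one member, a 4-chlorophenyl ring in the other. N9 is a reacting atom, and the group sits directly on it. In the ring, the chlorine stands para to N9, further off. Each product is a five-membered ring of N9, N8, N1, C2 and C3, with N8 and N1 joined by a double bond, two methyl groups on C2, and the varied group still on N9.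

No structure is optimised anew for either level: the geometries are those of B3LYP-D3(BJ)/def2-SVP; electronic energy and the gas phase hold for every barrier here; the two barriers have one kind of zero: the separated molecules; at 1.0 kcal/mol or less a gap counts as too close to call.

At B3LYP-D3(BJ)/def2-SVP one finds a barrier of 15.7 kcal/mol for the methyl member and of 14.9 kcal/mol for the 4-chlorophenyl member; the gap, 0.8 kcal/mol, is too close to call.

The barriers at B3LYP-D3(BJ)/def2-TZVP are 19.7 kcal/mol for the methyl member and 18.5 kcal/mol for the 4-chlorophenyl member; between the two lies a gap of 1.2 kcal/mol, the 4-chlorophenyl member being the lower.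

Set against B3LYP-D3(BJ)/def2-SVP, B3LYP-D3(BJ)/def2-TZVP moves the methyl member's barrier by +4.0 kcal/mol and the 4-chlorophenyl member's by +3.6 kcal/mol: the gap (the 4-chlorophenyl member's barrier less the methyl member's) goes from -0.8 kcal/mol to -1.2 kcal/mol and so moves by 0.4 kcal/mol.

Taking the counted pairs of the class together, 490 pairs of 505 reactions, the sizes of the moves have these medians: 4.1 kcal/mol for a barrier, 0.5 kcal/mol for a gap; for eight of ten gaps the move is 1.0 kcal/mol or less; 278 of the pairs have a gap that is called at B3LYP-D3(BJ)/def2-SVP: at B3LYP-D3(BJ)/def2-TZVP the order is kept in 234 of these, turned round in none and too close to call in 44; the count holds this pair too.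

Should a further pair of this class come up, the gap at B3LYP-D3(BJ)/def2-TZVP is estimated as the gap at B3LYP-D3(BJ)/def2-SVP, plus or minus 1.0 kcal/mol in eight cases of ten; the barriers themselves move at least twice as far: 4.1 kcal/mol in the median against 0.5 kcal/mol; how true either level is lies outside these numbers.

For this pair the gap's move is 0.4 kcal/mol: within the 1.0 kcal/mol of eight in ten; the order of the two is too close to call at B3LYP-D3(BJ)/def2-SVP and called at B3LYP-D3(BJ)/def2-TZVP, with the 4-chlorophenyl member the lower.

How often such an estimate holds was counted on some computed cases of the class; for further cases it may hold less often.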